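Begin at the reactant end of the path, before any bond has started to change. On the board you have the whole step as drawn: `COC(=O)[C:1]1=[C:2](C=O)[C@@H:6]2CC[C@H:9]1[C:4]2=[O:8]>>COC(=O)[C:1]1=[CH:9]CC[CH:6]=[C:2]1C=O.[C-:4]#[O+:8]`. As drawn, from left to right, this step is a cheletropic loss of carbon monoxide from a cyclic ketone to a diene.

What is the reactant? The ketone `COC(=O)[C:1]1=[C:2](C=O)[C@@H:6]2CC[C@H:9]1[C:4]2=[O:8]` is a bridged bicyclic molecule. Its two bridgehead carbons are C6 and C9, and each of them carries one hydrogen. Three bridges run between them: the carbonyl carbon C4 on its own, the two alkene carbons C2 and C1, and two methylene groups. Read around the rim and you count C1, C2, C6, the two methylene carbons and C9, a six-membered ring. C4 is bonded to both C6 and C9, and its only other partner is O8.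

What sits at the reacting atoms? C1 bears the methyl ester group and C2 bears the aldehyde group, one group on each carbon of the alkene. C6 is joined to C2, the carbon with the aldehyde group. C9 is joined to C1, the carbon with the ester group. Each bridgehead also has a methylene group as a neighbour. You can see, then, that C6-C4 and C9-C4 have different surroundings, even though both are bonds to the same carbon.

Which bonds change? Two bonds break, C6-C4 and C9-C4. C4 leaves with O8 as carbon monoxide, `[C-:4]#[O+:8]`. C4-O8 is a double bond in the ketone and a triple bond in carbon monoxide.

And what remains? C6-C2 rises to a double bond, C1-C9 rises to a double bond, and C2-C1 drops to a single bond. The six-membered ring you counted is now the diene `COC(=O)[C:1]1=[CH:9]CC[CH:6]=[C:2]1C=O`. The ester group is still on C1 and the aldehyde group is still on C2, with the single bond between those two carbons. Each former bridgehead is now an alkene carbon that keeps its one hydrogen, and the two methylene groups stay untouched between C6 and C9. One molecule goes in and two come out.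

A bond's progress is the share made of its change in Wiberg bond order from end to end of the path; the energies, electronic, in the gas phase, at B3LYP-D3(BJ)/def2-SVP, count from the minimum at the reactant end of the path. The step has a barrier of 33.5 kcal/mol and a reaction energy of +8.7 kcal/mol. At the saddle point C6-C4 measures 2.10 Å (bond order 0.39) and C9-C4 measures 2.14 Å (bond order 0.36). 59%: so far, on the mean, the two breaking bonds have come at the saddle point; over 333 steps of the class, computed alike, the median is 58%, and the middle eight tenths run from 56% to 60%: this step lies at the upper edge of that span. Up to a reaction energy of +28.4 kcal/mol, their median, these steps make up the less uphill half, with saddle points at a median of 57%; the other half at 58%: in this class the two halves do not part clearly; this step is of the less uphill half. Three classes, computed alike and ordered by their median reaction energies, each with that median and, behind it, the median of how far the bonds have come at its saddle points: an intramolecular Diels-Alder reaction, 166 steps: -36.3 kcal/mol, 35%; a [2+2] cycloaddition of two ketenes to a 4-alkylidene beta-lactone (the diketene type), 251 steps: -30.8 kcal/mol, 33%; this step's class, 333 steps: +28.4 kcal/mol, 58%.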